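Which bonds have to be made and broken in `C[C:2]1(C)[CH:6]=[C:8](c2c(F)c(F)c(F)c(F)c2F)[CH:1]=[CH:9][S:4]1>>C[C:2](C)=[CH:6]/[C:8](c1c(F)c(F)c(F)c(F)c1F)=[CH:1]\[CH:9]=[S:4]`, and what stands on each side?

S4-C2 has to be broken, and the atoms of each new double bond are already joined on the left-hand side. As drawn, from left to right, this step is a six-electron ring opening of a 2H-thiopyran, in which the bond from sulfur to the saturated ring carbon breaks, to an open-chain thiocarbonyl compound with a cis middle double bond.

Let us take the left-hand side slowly. The molecule there is a six-membered ring of one sulfur atom and five carbon atoms. Reading round from sulfur, S4 is bonded to C9, C9 carries a double bond to C1, C1 is bonded to C8, C8 carries a double bond to C6, C6 is bonded to C2, and C2 is bonded to S4. C2 is the saturated ring carbon, and it carries two methyl groups. C8 carries a pentafluorophenyl ring, a benzene ring with a fluorine atom on each of its five free positions. C6, C1 and C9 each carry one hydrogen atom, and S4 has its two ring bonds and nothing else.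

Now the right-hand side. S4-C2 is gone, and the molecule is an open chain with S4 at one end and C2 at the other. S4 is bonded to C9 alone. S4-C9 rises to a double bond. C2-C6 rises to a double bond as well, and C2 now has that double bond and its two methyl groups. C8-C1 rises to a double bond. C6-C8 drops to a single bond, and C1-C9 drops to a single bond.

A reaction energy is the difference between the reactant and the product, each at its lowest located minimum; the geometries come from B3LYP-D3(BJ)/def2-SVP and stay the same at both levels; electronic energies in the gas phase are used throughout. For this step the calculation gives a reaction energy of 15.4 kcal/mol at B3LYP-D3(BJ)/def2-SVP and of 19.6 kcal/mol at ωB97M-V/def2-TZVP; the shift is +4.2 kcal/mol. Among the 290 steps counted for this class, the shift has its median at +5.6 kcal/mol; +3.8 kcal/mol to +7.0 kcal/mol holds eight of ten; among those counted, this step lies inside that span. For a further step in this class, add 5.6 kcal/mol to its reaction energy at B3LYP-D3(BJ)/def2-SVP to estimate the one at ωB97M-V/def2-TZVP, usually to within 1.8 kcal/mol, that span's farthest reach from its median; such a margin covers the move from one level to the other and says nothing of the error left at the second. Worked on this step, 15.4 kcal/mol plus 5.6 kcal/mol makes 21.0 kcal/mol, against 19.6 kcal/mol at ωB97M-V/def2-TZVP, a gap of 1.4 kcal/mol, inside the margin.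

How often such an estimate holds was counted on some computed cases of the class; for further cases it may hold less often.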